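`COC(=O)Oc1ccc([C:2]2=[CH:7][C:4](=[O:5])[C:1](=[O:10])[O:9]2)cc1>>COC(=O)Oc1ccc([C:2]([CH:7]=[C:4]=[O:5])=[O:9])cc1.[C-:1]#[O+:10]`

`c1cncc(-c2ccc([C:2]3=[CH:7][C:4](=[O:5])[C:1](=[O:10])[O:9]3)cc2)c1>>c1cncc(-c2ccc([C:2]([CH:7]=[C:4]=[O:5])=[O:9])cc2)c1.[C-:1]#[O+:10]`

The two reactions shown share their class: either one, taken from left to right as drawn, is a loss of carbon monoxide from a furan-2,3-dione to an alpha-oxoketene.

What stays the same in the methoxycarbonyloxy member and the 3-pyridyl member is the reacting core. On the left-hand side of each stands one molecule with a five-membered ring of C1, C4, C7, C2 and O9. In that ring, C1 carries the carbonyl oxygen O10, C4 carries the carbonyl oxygen O5, C2 and C7 share the ring's double bond, and C2 carries a benzene ring. On the right-hand side of each stand two molecules: carbon monoxide, made of C1 and O10, and an open chain in which the ketone carbon C2 is joined through C7 to the ketene unit of C4 and O5.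

The ring is gone on the right-hand side: O9-C1 breaks and C1-C4 breaks. No pair of atoms that is unbonded on the left-hand side is bonded on the right-hand side. Among the atoms that stay bonded, O9-C2 rises to a double bond, C4-C7 rises to a double bond, C7-C2 drops to a single bond, and C1-O10 rises to a triple bond.

The one group that is changed sits on the benzene ring, para to the ring carbon bonded to C2. In the methoxycarbonyloxy member it is the methoxycarbonyloxy group, joined to the ring through an oxygen atom; in the 3-pyridyl member it is the 3-pyridyl group, joined through one of its ring carbons. On both sides of each reaction the group stands further off from the atoms whose bonds change: the benzene ring lies between it and C2.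

The same structures, those optimised in the gas phase, are used in both media; either member's reaction energy is a difference between the separate, relaxed molecules of the two sides: right-hand side less left-hand side; lower means further towards the negative; at 1.0 kcal/mol or less apart, two reaction energies are too close to call; the four reaction energies are electronic energies, computed at B3LYP-D3(BJ)/def2-SVP.

For the reaction energy in the gas phase the calculation returns 24.0 kcal/mol for the methoxycarbonyloxy member and 22.6 kcal/mol for the 3-pyridyl member: the 3-pyridyl member is lower in reaction energy by 1.4 kcal/mol.

Taken in a conductor-like polarizable continuum model of toluene, the reaction energy is 24.7 kcal/mol in the methoxycarbonyloxy member's case and 23.5 kcal/mol in the 3-pyridyl member's; the difference comes to 1.2 kcal/mol, and the lower value belongs to the 3-pyridyl member.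

The difference, the 3-pyridyl member's reaction energy less the methoxycarbonyloxy member's, is what a formal exchange would cost or give: the 3-pyridyl member's reaction forwards together with the methoxycarbonyloxy member's backwards.

The shifts from the gas phase to the conductor-like model of toluene are +0.7 kcal/mol (the methoxycarbonyloxy member) and +0.9 kcal/mol (the 3-pyridyl member); with its sign, the difference is -1.4 kcal/mol before and -1.2 kcal/mol after the change, 0.2 kcal/mol apart.

For this class the count runs over 341 pairs, which draw on 235 reactions: signs aside, the median is 0.9 kcal/mol for a reaction energy's shift and 0.2 kcal/mol for a difference's change, and 0.5 kcal/mol bounds the change in eight pairs out of ten; a lower member is named in the gas phase in 196 pairs; in the conductor-like model of toluene that member stays lower in 190, gives way in none, and the call is too close in 6; this pair was itself counted.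

Looking ahead to the next pair of this class, no correction is applied: the difference in the gas phase is taken over in the conductor-like model of toluene, and eight times out of ten that misses by 0.5 kcal/mol or less; the lower member stays the lower in 190 of 196 pairs that can be ranked; single reaction energies are shifted at least twice as much, 0.9 kcal/mol against 0.2 kcal/mol in the median; the accuracy of the continuum model is not what these counts test.

The rule, applied to this pair, misses by 0.2 kcal/mol, within the 0.5 kcal/mol allowed; the ranking is the same both times: the 3-pyridyl member lies lower in the gas phase and in the conductor-like model of toluene.

How often such an estimate holds was counted on some computed cases of the class; for further cases it may hold less often.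

With the geometries unchanged, a better level, ωB97M-V/def2-TZVP, gives gas-phase reaction energies of +15.4 kcal/mol for the methoxycarbonyloxy member and +14.4 kcal/mol for the 3-pyridyl member.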